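Start at the reactant end of the path, and believe only what the drawing can show: `C=C/[CH:4]=[N+:9](/C)[CH2-:1].C[C:7]#[C:6]CC#N>>C=C[C@H:4]1[N:9](C)[CH2:1][C:7](C)=[C:6]1CC#N`. As drawn, from left to right, this step is a 1,3-dipolar cycloaddition of an azomethine ylide to an alkyne. Read the left side atom by atom. The azomethine ylide has a chain of three atoms: C4, N9 and C1. N9 carries the formal positive charge and a methyl group, and it is double-bonded to C4, which bears a vinyl group and one hydrogen. C1 is a methylene end with the formal negative charge, singly bonded to N9. The alkyne has C6 and C7 joined by a triple bond; C7 bears a methyl group and C6 a cyanomethyl group.

Now the right side. C4-C6 forms and C1-C7 forms, two new bonds, and C4, N9, C1, C7 and C6 close into a ring of five atoms. C4-N9 drops to a single bond, and C6-C7, triple on the left, is drawn double on the right. Check the labels: C6 carries the cyanomethyl group, so that side chain ends up on the ring carbon bonded to C4, the carbon with the vinyl group. C7 and its methyl group end up bonded to C1, the methylene carbon. The cyano group and the vinyl group are drawn alike on both sides.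

The drawing stops at connectivity; distances and energies have to come from the calculation. Two conventions come first, so that each number can be checked. The level is B3LYP-D3(BJ)/def2-SVP in the gas phase, the energies are given in electronic energy and a barrier is counted from the complex of the two partners, unless something else is named. By bond order is meant the Wiberg bond order in the IAO basis.

How far apart do C4 and C6 stand at the start of the stretch, and C1 and C7, and what energy goes with that position? 3% of the way along the stretch of the path in which the bonds change, the electronic energy at B3LYP-D3(BJ)/def2-SVP in the gas phase lies 4.0 kcal/mol above the complex of the two partners; C4-C6 measures 2.83 Å (bond order 0.05), C1-C7 measures 2.69 Å (0.08).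

C4, C6, C1 and C7 remain the atoms to watch. Where does the transition state lie? 28% of the stretch of the path in which the bonds change lies before the transition state. How high is that saddle point? The climb comes out as a barrier of 7.2 kcal/mol above the complex of the two partners, in electronic energy at B3LYP-D3(BJ)/def2-SVP in the gas phase. The same saddle point also carries a barrier of 7.9 kcal/mol above the complex of the two partners, in electronic energy at ωB97M-V/def2-TZVP//B3LYP-D3(BJ)/def2-SVP in the gas phase. Is it early or late, and by which measure? Early or late is judged here by the bond orders: on average the two forming bonds have come 22% of their way at the transition state (early under 40%, late over 60%), which makes it early; the place on the way, in per cent of the stretch, is a second measure. Along the path the bonds change in one stage.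

What do C4-C6 and C1-C7 measure further on, and where does the energy stand by then? 51% of the way along the stretch of the path in which the bonds change, the electronic energy at B3LYP-D3(BJ)/def2-SVP in the gas phase lies 0.7 kcal/mol below the complex of the two partners; C4-C6 measures 2.31 Å (bond order 0.42), C1-C7 measures 1.97 Å (0.62). The point at 51% of that stretch is not the path's end: its energy stands 67.5 kcal/mol above the minimum at the product end of the path. The calculation finds a -68.2 kcal/mol reaction energy between the minima at the two ends of the path, in electronic energy at B3LYP-D3(BJ)/def2-SVP in the gas phase.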